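`C[C:1]#[N+:10][C-:6](c1c(F)c(F)c(F)c(F)c1F)[CH:5]=[C:8](C)[CH3:2]>>C/[CH:1]=[N:10]/[C:6](c1c(F)c(F)c(F)c(F)c1F)=[CH:5]\[C:8](C)=[CH2:2]`

`CC[C-:6]([N+:10]#[C:1]C)[CH:5]=[C:8](C)[CH3:2]>>CC[C:6](/[N:10]=[CH:1]/C)=[CH:5]/[C:8](C)=[CH2:2]`

As drawn, from left to right, either reaction is a [1,6] shift of hydrogen from a methyl group, cis to the dipole on the far carbon of the vinyl group, to the nitrile carbon of a C-vinyl nitrile ylide, giving a 2-azatriene.

The pentafluorophenyl member and the ethyl member share the whole reacting chain. C1 carries a methyl group and is joined by a triple bond to N10, which bears the formal positive charge. N10 is bonded to C6, which bears the formal negative charge. C6 is bonded to C5, and C5 is joined by a double bond to C8, which carries two methyl groups; one of these is C2, with H2 on it. In both members, the H2-C2 bond breaks and the H2-C1 bond forms. Along the chain, C2-C8 rises to a double bond, C8-C5 drops to a single bond and C5-C6 rises to a double bond.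

The one group that differs stands on C6. In the pentafluorophenyl member it is a phenyl ring with fluorine on each of its five free positions; in the ethyl member it is a saturated two-carbon chain. C6 is an end of neither bond to H2: N10 stands between C6 and C1, while C5 and C8 stand between C6 and C2. The products are neutral azatrienes with the group still on C6: C1 carries the former H2 and a double bond to N10, and C2 is a methylene end on C8.

A barrier means, for both members, the height above the reactant at its lowest located minimum; the level and the medium stay the same throughout: B3LYP-D3(BJ)/def2-SVP, in the gas phase; which barrier is the lower is said only for gaps over 1.0 kcal/mol; one set of geometries, from B3LYP-D3(BJ)/def2-SVP, serves both kinds of energy, and the harmonic frequencies come from there too; a free energy here means 298.15 K and an ideal gas at 1 atm for every molecule.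

In electronic energy the calculation gives 12.2 kcal/mol for the pentafluorophenyl member and 11.4 kcal/mol for the ethyl member; at 0.8 kcal/mol apart the two are too close to call.

The pentafluorophenyl member's barrier stands at 11.0 kcal/mol and the ethyl member's at 9.8 kcal/mol in free energy; the gap is 1.2 kcal/mol, and the lower barrier is the ethyl member's.

With the change of the kind of energy the pentafluorophenyl member's barrier moves by -1.2 kcal/mol and the ethyl member's by -1.6 kcal/mol: the gap (the ethyl member's barrier less the pentafluorophenyl member's) goes from -0.8 kcal/mol to -1.2 kcal/mol and so moves by 0.4 kcal/mol.

Taking the counted pairs of the class together, 123 pairs of 113 reactions, the same change of the kind of energy moves a barrier by 0.7 kcal/mol in the median and a pair's gap by 0.3 kcal/mol, sizes without sign; eight of ten gaps move by 0.8 kcal/mol or less; where the gap is called in electronic energy, in 40 pairs, the order holds in free energy in 30, turns in none and is too close to call in 10; this pair is one of those counted.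

If a further pair of this class is in question, take the gap in electronic energy as the estimate of the gap in free energy, usually to within 0.8 kcal/mol; a single barrier is another matter: its median move, 0.7 kcal/mol, is at least twice the gap's, 0.3 kcal/mol; what is counted is what the change of the kind of energy does to a pair's gap, not the error of the harmonic treatment.

This pair's gap moves by 0.4 kcal/mol, within the allowance of 0.8 kcal/mol; in electronic energy the two are too close to call; in free energy the ethyl member has the lower barrier.

How often such an estimate holds was counted on some computed cases of the class; for further cases it may hold less often.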